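`COC(=O)[C@@H]1[C@@H]([N+](=O)[O-])[C@:7]2(C)[N:9]=[CH:6][C@H:5]1[N:4]=[N:2]2`

C7-N2 and N4-C5 are the two bonds that have to break in `COC(=O)[C@@H]1[C@@H]([N+](=O)[O-])[C@:7]2(C)[N:9]=[CH:6][C@H:5]1[N:4]=[N:2]2>>COC(=O)[C@@H]1[C@@H]([N+](=O)[O-])[C:7](C)=[N:9][CH:6]=[CH:5]1.[N:4]#[N:2]`, and no bond has to form between atoms that start apart. The step drawn here, read from left to right, is a retro-Diels-Alder loss of dinitrogen from the bicyclic adduct of an azine and an alkene.

What is the reactant? It is a bicycle with C7 and C5 as its bridgeheads, joined by three bridges of two atoms each, and any two of these bridges make a six-membered ring. One bridge is the nitrogen pair, with N2 on C7, N4 on C5, and a double bond between N2 and N4. Another bridge is N9 and C6, with N9 on C7, C6 on C5, and a double bond between C6 and N9. The remaining bridge is a pair of saturated carbons without labels: the one on C7 bears the nitro group, and the one on C5 bears the methyl ester group.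

What sits at the reacting atoms? C7 bears a methyl group and no hydrogen, while C5 and C6 bear one hydrogen each.

What is new in the products? N2-N4 rises to a triple bond, and dinitrogen stands as a separate molecule. In the remaining six-membered ring, N9 is the one nitrogen. C7-N9 rises to a double bond, C5-C6 rises to a double bond, and C6-N9 drops to a single bond. C7 now has three neighbours, its methyl group among them, and C5 has three, its hydrogen among them.

Both barriers are electronic energies in the gas phase, counted from the reactant at its lowest located minimum, on geometries from B3LYP-D3(BJ)/def2-SVP. This step's barrier reads 8.6 kcal/mol at M06-2X/def2-TZVP and 10.1 kcal/mol at ωB97M-V/def2-TZVP, a move by +1.5 kcal/mol. That move has a median of +1.3 kcal/mol in its class (376 steps computed alike) and runs from +1.2 kcal/mol to +1.5 kcal/mol in eight of ten: this step lies at the upper edge of that span. For a next step computed alike expect the barrier at ωB97M-V/def2-TZVP within 0.2 kcal/mol of its barrier at M06-2X/def2-TZVP plus the class's median: of the steps counted, eight of ten or more bear that out. Left as it stands, this step's 8.6 kcal/mol at M06-2X/def2-TZVP lies 1.5 kcal/mol from its barrier at ωB97M-V/def2-TZVP; with the median added the sum reads 9.9 kcal/mol and misses by 0.2 kcal/mol: within the allowance. None of the 376 steps counted is this step.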